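`c1ccc(OC[C@:6]2([Cl:8])[N:4]=[N:1]2)cc1`

Chlorine, as Cl8, and a phenoxymethyl group sit on the ring carbon C6 of the reactant in `c1ccc(OC[C@:6]2([Cl:8])[N:4]=[N:1]2)cc1>>c1ccc(OC[C:6][Cl:8])cc1.[N:4]#[N:1]`. The step drawn here, read from left to right, is a loss of dinitrogen from a diazirine to a carbene. The reactant, `[Cl:8][C:6]1(COc2ccccc2)[N:4]=[N:1]1`, is one molecule holding a three-membered ring of one carbon and two nitrogens, and those two nitrogens are joined to each other by a double bond. The methylene group bound to C6 bears the oxygen of the phenoxy unit, which places that oxygen two bonds from the reacting carbon. Neither N4 nor N1 bears a substituent, and no atom of the reactant is drawn with a formal charge. The product side holds two molecules. One is the carbene `[Cl:8][C:6]COc1ccccc1`, in which C6 is drawn with two bonds where the reactant draws four. The other is dinitrogen, `[N:4]#[N:1]`, built from N4 and N1. Two bonds break, C6-N4 and C6-N1, and the ring is lost with them. N4-N1 rises to a triple bond. No bond forms between atoms that stand apart on the reactant side. Geometries, harmonic frequencies and energies are all computed at B3LYP-D3(BJ)/def2-SVP in the gas phase; throughout this class one molecule becomes two; for both reaction energies the reactant side's energy is taken off the product side's: a difference between the separate, relaxed molecules of the two sides. This step's reaction energy is 11.6 kcal/mol in electronic energy and 7.6 kcal/mol with zero-point energy: a correction of -4.0 kcal/mol. Zero-point energy is what vibrations hold even at absolute zero; two molecules made from one have fewer vibrations together than the one had. Whatever the class, over 8,144 computed steps in which one molecule becomes two, the largest with 24 non-hydrogen atoms, the corrections centre on a median of -3.8 kcal/mol, with four in five between -5.0 kcal/mol and -2.4 kcal/mol; so a step of no known class is estimated by its electronic reaction energy less 3.8 kcal/mol, with 1.4 kcal/mol as the margin. Set apart as this class, 107 counted steps show a median correction of -4.1 kcal/mol, with -4.4 kcal/mol to -3.2 kcal/mol for four in five; the step told here stands inside that range. On a further step of the class the estimate of the reaction energy with zero-point energy is its electronic reaction energy less 4.1 kcal/mol, give or take 0.9 kcal/mol, as far as that range reaches from the median; the margins told here describe the correction's spread, not the reaction energy's accuracy. The coarser rule, worked on this step, gives 7.8 kcal/mol where the calculation has 7.6 kcal/mol: 0.2 kcal/mol apart, inside the coarser rule's margin of 1.4 kcal/mol. By the class's median, 11.6 kcal/mol less 4.1 kcal/mol, the estimate for this step is 7.5 kcal/mol: a gap of 0.1 kcal/mol to the computed 7.6 kcal/mol, inside the class's margin of 0.9 kcal/mol; on this step the class's rule is the closer of the two. With the geometries unchanged, a better level, ωB97M-V/def2-TZVP, gives this step an electronic reaction energy of +5.5 kcal/mol.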